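`O=[S@:5]1[O:4][CH2:6][CH:7]=[CH:2][C@@H:8]1Cc1ccccc1>>O=[S:5]=[O:4].c1ccc(C/[CH:8]=[CH:2]/[CH:7]=[CH2:6])cc1`

`CC(=O)c1ccc([C@H:8]2[CH:2]=[CH:7][CH2:6][O:4][S@@:5]2=O)cc1>>CC(=O)c1ccc(/[CH:8]=[CH:2]/[CH:7]=[CH2:6])cc1.O=[S:5]=[O:4]`

The two reactions drawn here belong to one class: read from left to right, each is a retro-hetero-Diels-Alder loss of sulfur dioxide from a sultine to a diene.

One thing changes between the two starting rings: the group on C8. The benzyl member carries a methylene there with a phenyl ring on it. The 4-acetylphenyl member has its benzene ring bonded straight to C8, with an acetyl group at the ring position opposite that link. Everything else in the two starting materials is the same. Each is a six-membered ring, and I read it round as S5, O4, C6, C7, C2, C8. S5 is a sulfur with one doubly bonded oxygen outside the ring, and its ring neighbours are O4 and C8. C6 is a ring methylene. C7 and C2 share the one carbon-carbon double bond of the ring.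

In both members two bonds break, C8-S5 and C6-O4, and no bond forms between atoms that were apart. The double bonds shift as drawn: C2-C7 drops to a single bond, C8-C2 and C7-C6 each rise to a double bond, and O4-S5 rises to a double bond. The changed group stands on C8, itself an atom of one of the breaking bonds.

Two products come away in each member. One is sulfur dioxide, made of S5, O4 and the oxygen outside the ring. The other is an open-chain diene running C8, C2, C7, C6, with a terminal methylene at C6 and the group of that member still on C8.

The kind of energy and the level stay the same throughout: electronic energy, at B3LYP-D3(BJ)/def2-SVP; which barrier is the lower is said only for gaps over 1.0 kcal/mol; each structure is the one optimised in the gas phase, with the solvent model added by a single-point calculation; either member's barrier starts from the reactant at its lowest located minimum.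

The benzyl member's barrier stands at 21.3 kcal/mol and the 4-acetylphenyl member's at 17.3 kcal/mol in the gas phase, a gap of 4.0 kcal/mol with the 4-acetylphenyl member as the lower.

In a conductor-like polarizable continuum model of toluene one finds a barrier of 21.3 kcal/mol for the benzyl member and of 17.6 kcal/mol for the 4-acetylphenyl member, a gap of 3.7 kcal/mol with the 4-acetylphenyl member as the lower.

Between the gas phase and the conductor-like model of toluene the two barriers move by 0.0 kcal/mol (the benzyl member) and +0.3 kcal/mol (the 4-acetylphenyl member): the gap (the 4-acetylphenyl member's barrier less the benzyl member's) goes from -4.0 kcal/mol to -3.7 kcal/mol and so moves by 0.3 kcal/mol.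

With 289 pairs of 249 reactions of this class counted, 0.3 kcal/mol is the median size of a barrier's move and 0.2 kcal/mol that of a gap's; eight of ten gaps move by 0.5 kcal/mol or less; where the gap is called in the gas phase, in 148 pairs, the order holds in the conductor-like model of toluene in 138, turns in none and is too close to call in 10; this pair is one of those counted.

When a further pair of the class is taken up, the gap in the conductor-like model of toluene is estimated as the gap in the gas phase, plus or minus 0.5 kcal/mol in eight cases of ten; a barrier by itself moves by 0.3 kcal/mol in the median, more than a gap (0.2 kcal/mol) but less than twice as far; these numbers are on the change of medium alone, not on how true the continuum model is.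

The gap of this pair moves by 0.3 kcal/mol, which lies within the 0.5 kcal/mol that covers eight cases of ten; and the order stands: the lower barrier is the 4-acetylphenyl member's in the gas phase and in the conductor-like model of toluene.

How often such an estimate holds was counted on some computed cases of the class; for further cases it may hold less often.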